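What could the forecaster work from? The forecaster could see the structures, the bonds that change, the level and the medium, but it could see no number of the calculation. The reaction as drawn is `Fc1ccc(N2[CH2:8][CH:7]=[CH:9][CH2:4]2)cc1>>Fc1ccc(-n2[cH:8][cH:7][cH:9][cH:4]2)cc1.[H][H]`.

The step drawn here, read from left to right, is a loss of dihydrogen from a five-membered ring (a 1,4-elimination across the ring).

Which atoms take part? C4 and C8 flank the nitrogen, which bears the fluorophenyl group, and C7-C9 is the double bond between them. H8-C8 and C4-H4 break and H8-H4 forms. In the drawn product, C8-C7 and C9-C4 rise to double bonds and C7-C9 drops to a single bond.

What should the barrier depend on? The forecaster reasoned that the electrons of H8-C8, C4-H4 and the double bond would flow in one cyclic array. It expected the emerging pyrrole ring to drive the step, but it reasoned that both bonds to hydrogen would have to be substantially broken before H8-H4 and the stabilisation of the ring developed. It expected the nitrogen lone pair to weaken the neighbouring bonds to hydrogen slightly, and it thought the fluorophenyl group too remote to do more.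

What should the saddle point look like? The forecaster expected a geometry symmetric between the two sides of the ring. It pictured H8-C8 and C4-H4 stretched to the same extent, and it pictured H8-H4 as still forming. It reasoned that bond breaking and bond making would be about equally advanced, and it concluded that the transition state would be central.

How high is the climb? What follows is free energy (low modes after Grimme, 1 M) at ωB97M-V/def2-TZVP on geometries from B3LYP-D3(BJ)/def2-SVP in the gas phase, with each barrier counted from the minimum at the reactant end of the path, wherever nothing else is named. The calculation gives a 49.6 kcal/mol barrier at ωB97M-V/def2-TZVP//B3LYP-D3(BJ)/def2-SVP in the gas phase, in free energy (low modes after Grimme, 1 M), above the minimum at the reactant end of the path. The blind forecast of 40.0 kcal/mol for the barrier in free energy (low modes after Grimme, 1 M) above the minimum at the reactant end of the path at ωB97M-V/def2-TZVP//B3LYP-D3(BJ)/def2-SVP in the gas phase turned out 9.6 kcal/mol too low. The overall balance of the step is a reaction energy of -0.2 kcal/mol at ωB97M-V/def2-TZVP//B3LYP-D3(BJ)/def2-SVP in the gas phase, in free energy (low modes after Grimme, 1 M), between the minima at the two ends of the path.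

What are the lengths? The two breaking bonds begin with H8-C8 measuring 1.11 Å at the reactant end of the path and C4-H4 measuring 1.11 Å. The optimised saddle point has H8-H4 measuring 1.12 Å at the transition state. The forecast of 1.05 Å for H8-H4 turned out 0.07 Å too short, which counts as a hit. Next comes H8-C8 measuring 1.49 Å. The forecast of 1.45 Å for H8-C8 turned out 0.04 Å too short, which counts as a hit. The partner bond on the other side of the ring shows C4-H4 measuring 1.50 Å.

What moves across the saddle point? The motion there comes with a single imaginary frequency of 1675i cm-1. Of the stretching of the three forming and breaking bonds in the imaginary mode, H8-H4 makes up 58%.

What happens to the charge on the departing hydrogens? The bond orders are of Wiberg's kind, in the IAO basis and the charges are IAO charges, at B3LYP-D3(BJ)/def2-SVP. H8 carries a charge of 0.12 e on H8 at the reactant end of the path and a charge of -0.01 e on H8 at the transition state. H4 carries a charge of 0.12 e on H4 at the reactant end of the path and a charge of -0.02 e on H4 at the transition state.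

How far have the bonds come? The saddle point has an H8-H4 bond order of 0.39, an H8-C8 bond order of 0.49 and a C4-H4 bond order of 0.48. Around the ring stand a C8-C7 bond order of 1.21, a C9-C4 bond order of 1.21 and a C7-C9 bond order of 1.67. Along the path the bonds change in one stage, and along the path C4-H4 and H8-C8 change together. At the transition state, C4-H4 and H8-C8 are about equally far along. On average the three forming and breaking bonds stand at 45% of their change in bond order at the transition state. The blind forecast that the transition state would be central holds: this is a central transition state.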